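In `[CH:6]#[N+:3][O-:9].C[C:2](c1ncco1)=[O:4]>>C[C@:2]1(c2ncco2)[O:9][N:3]=[CH:6][O:4]1` two bonds have to be made, C6-O4 and O9-C2, and none is drawn as breaking outright. The partners are the nitrile oxide `C#[N+][O-]` and the ketone `CC(=O)c1ncco1`, and the product is `C[C@@]1(c2ncco2)OC=NO1`. As drawn, from left to right, this step is a 1,3-dipolar cycloaddition of a nitrile oxide to a carbonyl group.

In the nitrile oxide the chain of reacting atoms runs C6, N3, O9. C6 carries one hydrogen and no other group, N3 bears the formal positive charge, and O9 bears the formal negative charge. In the ketone the reacting pair is the carbonyl carbon C2 and its oxygen O4. C2 bears a methyl group and an oxazole ring. The ring is attached through its carbon that stands between the ring nitrogen and the ring oxygen, and the ring's other two carbons each carry a hydrogen. The atoms next to the reacting carbon C2 are therefore the methyl carbon and that ring carbon, while O4 carries no substituent at all.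

The new bonds pair the two partners crosswise. C6, the carbon end of the chain, bonds to the carbonyl oxygen O4, and O9, the oxygen end of the chain, bonds to the carbonyl carbon C2. C6-N3 is drawn as a triple bond in the nitrile oxide and as a double bond in the product. O4-C2 drops to a single bond. The product has a ring closed through C2, O9, N3, C6 and O4, and it bears no formal charge on N3 or O9. In that ring C6 still carries its hydrogen and stands between N3 and O4. C2 now carries four different groups, namely the methyl group, the oxazole ring, O9 and O4, and the product is drawn with one defined configuration at this carbon. The methyl group and the oxazole ring are drawn alike on both sides of the reaction.

Counted from the complex of the two partners, the energies are electronic, at B3LYP-D3(BJ)/def2-SVP in the gas phase; how far a bond has come is measured by the share made of its change in Wiberg bond order from end to end of the path. 19.3 kcal/mol up to the saddle point, -21.4 kcal/mol from end to end of the path. The saddle point in numbers: C6-O4 1.89 Å (bond order 0.37) and O9-C2 2.27 Å (bond order 0.23). There the two forming bonds have come 30% of their way on the mean; in its class, 72 steps computed alike, the median is 30% and eight of ten lie between 27% and 31%: this step lies at that median. These steps split at their median reaction energy, -27.9 kcal/mol: the more downhill half has its saddle points at a median of 29%, the other half at 30%: within a point of each other: in this class the two halves do not part; this step is of the less downhill half. Three classes computed alike, in the order of their median reaction energies, each with that median and with the median of how far the bonds have come at its saddle points: a gas-phase shift of a hydrogen from oxygen to silicon within the Lewis adduct of a silylene with a single water or alcohol molecule, the second half of the insertion into the O-H bond, 101 steps: -55.2 kcal/mol, 60%; this step's class, 72 steps: -27.9 kcal/mol, 30%; a [1,5]-sigmatropic hydrogen shift, 648 steps: -1.4 kcal/mol, 49%. In this step's class the bonds have come within 3 points of the class's median in eight of ten or more of the steps: so much to allow for on a next step of the class. B3LYP-D3(BJ)/def2-SVP puts this step's reaction energy too high: on the same geometries ωB97M-V/def2-TZVP gives -30.7 kcal/mol. At ωB97M-V/def2-TZVP the median reaction energy for this step's class would be about -38 kcal/mol in place of -27.9 kcal/mol.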